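A: Start with the drawing, `C[C:5](C[C:1](C)=[CH2:8])=[C:2]=O`. C5 carries a methyl group and is doubly bonded to C2, which is doubly bonded to oxygen. C1 carries a methyl group too and is doubly bonded to C8, a plain methylene end.

B: And what links the two units?

A: One methylene carbon, bonded to C5 on one side and to C1 on the other. The product is `C[C:5]12C[C:1]1(C)[CH2:8][C:2]2=O`. C5-C1 forms, and with the linking carbon that gives a ring of three atoms. C8-C2 forms, and C5, C1, C8 and C2 then make a ring of four atoms that keeps the carbonyl group. C5-C2 drops to a single bond. C1-C8 drops to a single bond as well.

B: What would one expect from that alone?

A: The forecaster reasoned that C2 is the electrophilic carbon and would bond to the bare methylene C8 first. It reasoned that this would put positive character on the methyl-bearing C1. C5 was expected to close onto C1 clearly afterwards, so the forecaster pictured a single transition state with two recognizable stages.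

B: And the height and place of the top?

A: The forecaster thought the one-carbon link would make the climb costlier than in an untethered case. It reasoned that one bond well on and the other scarcely started should amount to a central transition state.

B: Then walk the path. Conventions, please.

A: For the energies, what follows is electronic energy at B3LYP-D3(BJ)/def2-SVP in the gas phase wherever nothing else is named, with each barrier counted from the minimum at the reactant end of the path. For the bonds, bond orders are Wiberg bond orders in the IAO basis.

B: Where do the four reacting atoms stand at the start of the stretch?

A: The calculation gives them there as follows in the molecule: at 2% of the stretch of the path in which the bonds change the electronic energy at B3LYP-D3(BJ)/def2-SVP in the gas phase is 11.5 kcal/mol above the minimum at the reactant end of the path, with C5-C1 at 2.31 Å (bond order 0.02), C8-C2 at 2.43 Å (0.09).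

B: Next I want the two new contacts at the top of the profile.

A: In the calculation at 31% of that stretch the energy is 22.8 kcal/mol, with C5-C1 at 2.17 Å (bond order 0.20), C8-C2 at 1.87 Å (0.52).

B: So that is the saddle point. What is the climb as a barrier?

A: The calculation gives a 22.8 kcal/mol barrier in electronic energy above the minimum at the reactant end of the path at B3LYP-D3(BJ)/def2-SVP in the gas phase. On the same geometry it gives a 25.4 kcal/mol barrier in electronic energy above the minimum at the reactant end of the path at ωB97M-V/def2-TZVP//B3LYP-D3(BJ)/def2-SVP in the gas phase.

B: How does that sit against the estimate?

A: On the height, the blind forecast of 31.0 kcal/mol for the barrier in electronic energy above the minimum at the reactant end of the path at B3LYP-D3(BJ)/def2-SVP in the gas phase came out 8.2 kcal/mol too high.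

B: And the location of the top?

A: On the position, the blind forecast that the transition state would be central does not hold: judged by how far the bond changes have come, the transition state is early.

B: Does the profile divide into parts?

A: On the shape, the forecast that the path would run in two stages does not hold: the path has a single stage.

B: That leaves the sequence of the two new bonds.

A: On the sequence, the forecast that C8-C2 would change before C5-C1 along the path has the numbers leaning its way: they put C8-C2 ahead at the saddle point, though not by enough on every measure for a firm call.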